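`CC(=O)[CH:9]=[N+:6]=[N-:4].c1coc([C:2]#[N:3])n1`

Five atoms make up the ring of reacting atoms at the saddle point: C9, N6, N4, N3 and C2. I write the step down as drawn: `CC(=O)[CH:9]=[N+:6]=[N-:4].c1coc([C:2]#[N:3])n1>>CC(=O)[C@@H:9]1[N:6]=[N:4][N:3]=[C:2]1c1ncco1`. The step drawn here, read from left to right, is a 1,3-dipolar cycloaddition of a diazo compound to a nitrile.

Now I read the structures. C9 carries one hydrogen and a carbonyl group. It is double-bonded to N6, which bears the positive formal charge and is double-bonded to the end nitrogen N4, which bears the negative one. C2 is triple-bonded to N3 and carries a five-membered ring with one oxygen and one nitrogen in it. Two bonds form: C9-C2 and N4-N3. C9-N6 drops to a single bond. C2-N3 goes from triple to double as drawn.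

I settle where the structures come from. The saddle point and the minima on both sides were optimised at B3LYP-D3(BJ)/def2-SVP in the gas phase, and every other level is a single point on those geometries. So I have three questions. How high is the barrier at that level? What does each single point give? How far does each lie from the first number?

I fix the convention: energies are given in electronic energy at B3LYP-D3(BJ)/def2-SVP in the gas phase, unless something else is named, and a barrier is counted from the separated molecules. The calculation gives a barrier of 17.6 kcal/mol in electronic energy above the separated molecules at B3LYP-D3(BJ)/def2-SVP in the gas phase. I take the single points in turn. The first one yields a barrier of 16.0 kcal/mol in electronic energy above the separated molecules at B3LYP-D3(BJ)/6-31G(d)//B3LYP-D3(BJ)/def2-SVP in the gas phase. The next one yields a barrier of 20.5 kcal/mol in electronic energy above the separated molecules at M06-2X/6-311+G(d,p)//B3LYP-D3(BJ)/def2-SVP in the gas phase. The third one yields a barrier of 20.5 kcal/mol in electronic energy above the separated molecules at ωB97M-V/def2-TZVP//B3LYP-D3(BJ)/def2-SVP in the gas phase.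

Now the reaction energies, in the same sequence. I begin with a reaction energy in electronic energy between the separate, relaxed molecules of the two sides at B3LYP-D3(BJ)/def2-SVP in the gas phase that comes to -8.9 kcal/mol. Then comes a reaction energy in electronic energy between the separate, relaxed molecules of the two sides at B3LYP-D3(BJ)/6-31G(d)//B3LYP-D3(BJ)/def2-SVP in the gas phase that comes to -11.8 kcal/mol. Next I write down a reaction energy in electronic energy between the separate, relaxed molecules of the two sides at M06-2X/6-311+G(d,p)//B3LYP-D3(BJ)/def2-SVP in the gas phase that comes to -9.5 kcal/mol. The third single point brings a reaction energy in electronic energy between the separate, relaxed molecules of the two sides at ωB97M-V/def2-TZVP//B3LYP-D3(BJ)/def2-SVP in the gas phase that comes to -12.5 kcal/mol.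

Back to the barrier, and to the distance of each single point from the level of the optimisation. Going from B3LYP-D3(BJ)/def2-SVP to B3LYP-D3(BJ)/6-31G(d)//B3LYP-D3(BJ)/def2-SVP, in electronic energy in the gas phase, lowers the barrier, counted from the separated molecules, by 1.6 kcal/mol. Next, going from B3LYP-D3(BJ)/def2-SVP to M06-2X/6-311+G(d,p)//B3LYP-D3(BJ)/def2-SVP, in electronic energy in the gas phase, raises the barrier, counted from the separated molecules, by 2.9 kcal/mol. And going from B3LYP-D3(BJ)/def2-SVP to ωB97M-V/def2-TZVP//B3LYP-D3(BJ)/def2-SVP, in electronic energy in the gas phase, raises the barrier, counted from the separated molecules, by 2.9 kcal/mol.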